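`O=[C:4]=[C:5](Cl)Cl.C[C:9]#[C:8]c1ccoc1`

Two new bonds, C5-C9 and C4-C8, have to form in `O=[C:4]=[C:5](Cl)Cl.C[C:9]#[C:8]c1ccoc1>>C[C:9]1=[C:8](c2ccoc2)[C:4](=O)[C:5]1(Cl)Cl`. Nothing has to break outright, yet two drawn bonds change: C5-C4 drops to a single bond, and the triple bond C8-C9 drops to a double bond. Read the ends off the drawing. C4 carries the oxygen and meets C8, the alkyne carbon that bears the five-membered oxygen ring. C5 carries the two chlorines and meets C9, the alkyne carbon that bears the methyl group. The product `CC1=C(c2ccoc2)C(=O)C1(Cl)Cl` holds a four-membered carbon ring, with the oxygen ring still attached as a substituent. As drawn, from left to right, this step is a [2+2] cycloaddition of a ketene with an alkyne to a cyclobutenone.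

Now, what do you mean when you say "the barrier" of this step? One saddle point is involved, but how many numbers can you quote for it? From where do you count? Which level do you trust the count to? Let us fix a convention before any energy appears: here the level is ωB97M-V/def2-TZVP//B3LYP-D3(BJ)/def2-SVP in the gas phase, energies are told in electronic energy and a barrier is measured from the separated molecules, save where something else is named.

So how high is the climb? The calculation gives the step a 14.6 kcal/mol barrier at ωB97M-V/def2-TZVP//B3LYP-D3(BJ)/def2-SVP in the gas phase, in electronic energy, above the separated molecules.

Is that the only possible starting point? You have a second one, because the two partners form a complex, and that minimum stands at the reactant end of the path. Start your count there, and the step has an 18.9 kcal/mol barrier at ωB97M-V/def2-TZVP//B3LYP-D3(BJ)/def2-SVP in the gas phase, in electronic energy, above the complex of the two partners. How far apart do the two zeros lie at the level that produced the geometries? Counted from the complex of the two partners the barrier in electronic energy at B3LYP-D3(BJ)/def2-SVP in the gas phase is 7.0 kcal/mol higher than counted from the separated molecules. One caution: in a basis of this size each partner borrows the other's basis functions once the two are close, which lowers the complex and the transition state by a few kcal/mol against the separated molecules (basis-set superposition).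

Now leave the structures alone and change only the method applied to them. What do you get? One set of structures, the saddle point and the minima on both sides as optimised at B3LYP-D3(BJ)/def2-SVP, gives a barrier in electronic energy above the separated molecules in the gas phase of 8.2 kcal/mol at B3LYP-D3(BJ)/def2-SVP, 15.4 kcal/mol at M06-2X/def2-TZVP, 7.5 kcal/mol at PBE0-D3(BJ)/def2-TZVP, 12.6 kcal/mol at ωB97X-D/def2-SVP and 14.6 kcal/mol at ωB97M-V/def2-TZVP.

How far does each one sit from the level that made the geometries? Take them one at a time. With B3LYP-D3(BJ)/def2-SVP as the reference, M06-2X/def2-TZVP//B3LYP-D3(BJ)/def2-SVP gives a barrier, counted from the separated molecules, that is 7.2 kcal/mol higher, in electronic energy in the gas phase. Next, with B3LYP-D3(BJ)/def2-SVP as the reference, ωB97X-D/def2-SVP//B3LYP-D3(BJ)/def2-SVP gives a barrier, counted from the separated molecules, that is 4.4 kcal/mol higher, in electronic energy in the gas phase. And then, with B3LYP-D3(BJ)/def2-SVP as the reference, PBE0-D3(BJ)/def2-TZVP//B3LYP-D3(BJ)/def2-SVP moves the barrier, counted from the separated molecules, by no more than 0.7 kcal/mol, in electronic energy in the gas phase: the two values count as about the same.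

What happens once you surround the molecules with a continuum? You have two solvents here, each with two models, so take them in pairs. For one solvent, the barrier, counted from the separated molecules, falls by 3.7 kcal/mol on the way from the gas phase into a conductor-like polarizable continuum model of acetonitrile, at B3LYP-D3(BJ)/def2-SVP, in electronic energy, and the barrier, counted from the separated molecules, falls by 3.6 kcal/mol on the way from the gas phase into the SMD (solvation model based on density) continuum model of acetonitrile, at B3LYP-D3(BJ)/def2-SVP, in electronic energy. For the other, the barrier, counted from the separated molecules, falls by 1.8 kcal/mol on the way from the gas phase into a conductor-like polarizable continuum model of toluene, at B3LYP-D3(BJ)/def2-SVP, in electronic energy, and the barrier, counted from the separated molecules, falls by 1.3 kcal/mol on the way from the gas phase into the SMD (solvation model based on density) continuum model of toluene, at B3LYP-D3(BJ)/def2-SVP, in electronic energy.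

Where does the step lead you, then? The step has a reaction energy of -54.2 kcal/mol at ωB97M-V/def2-TZVP//B3LYP-D3(BJ)/def2-SVP in the gas phase, in electronic energy, between the minima at the two ends of the path. The path shows a reaction energy of -54.2 kcal/mol at B3LYP-D3(BJ)/def2-SVP in the gas phase, in electronic energy, between the minima at the two ends of the path.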